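`F[C:3]1=[CH:10][C@@H:6]2[CH:5]=[CH:8][C@H:7]1[CH2:1][CH2:2]2`

How can one saddle point have several barriers, and which number is "the barrier" for this step?

Let us start with the structures. Fluorine sits on C3, which is doubly bonded to C10 and singly bonded to the bridgehead C7. The other bridgehead, C6, stands next to C10. C5 and C8 carry the second double bond between the two bridgeheads, and C1 and C2 form the saturated two-carbon bridge.

Here is the step as drawn: `F[C:3]1=[CH:10][C@@H:6]2[CH:5]=[CH:8][C@H:7]1[CH2:1][CH2:2]2>>F[c:3]1[cH:10][cH:6][cH:5][cH:8][cH:7]1.[CH2:1]=[CH2:2]`.

The step drawn here, read from left to right, is a retro-Diels-Alder loss of an alkene from a bicyclooctadiene to an arene.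

Reading the two sides, C6-C2 and C7-C1 break, C1-C2 rises to a double bond, and the ring that carries the fluorine becomes the arene.

Three questions are open. How high is the saddle point between the two sides? What becomes of that height when we leave the bare electronic energy for another kind of energy? And from where is it counted?

We need a convention before any energy. Unless something else is named, an energy here is an electronic energy at ωB97M-V/def2-TZVP on geometries from B3LYP-D3(BJ)/def2-SVP in the gas phase, and a barrier is counted from the reactant at its lowest located minimum. On this footing, the calculation assigns the step a 35.3 kcal/mol barrier in electronic energy above the reactant at its lowest located minimum at ωB97M-V/def2-TZVP//B3LYP-D3(BJ)/def2-SVP in the gas phase.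

Now take the kinds of energy one at a time. Zero-point energy is the vibrational energy that a molecule retains even in its lowest vibrational state. With this term included, the step has a 32.5 kcal/mol barrier in electronic energy with zero-point energy above the reactant at its lowest located minimum at ωB97M-V/def2-TZVP//B3LYP-D3(BJ)/def2-SVP in the gas phase. Thermal terms bring us to enthalpy, where the step shows a 32.9 kcal/mol barrier in enthalpy above the reactant at its lowest located minimum at ωB97M-V/def2-TZVP//B3LYP-D3(BJ)/def2-SVP in the gas phase. Next is free energy, with a 32.2 kcal/mol barrier in free energy (harmonic, 1 atm) above the reactant at its lowest located minimum at ωB97M-V/def2-TZVP//B3LYP-D3(BJ)/def2-SVP in the gas phase. Seen as a shift, going from electronic energy to free energy (harmonic, 1 atm) at B3LYP-D3(BJ)/def2-SVP in the gas phase lowers the barrier, counted from the reactant at its lowest located minimum, by 3.1 kcal/mol.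

Two choices remain within free energy. Treating the low modes after Grimme gives a 32.2 kcal/mol barrier in free energy (low modes after Grimme, 1 atm) above the reactant at its lowest located minimum at ωB97M-V/def2-TZVP//B3LYP-D3(BJ)/def2-SVP in the gas phase. Changing the standard state gives a 32.2 kcal/mol barrier in free energy (harmonic, 1 M) above the reactant at its lowest located minimum at ωB97M-V/def2-TZVP//B3LYP-D3(BJ)/def2-SVP in the gas phase. With both choices made, the step has a 32.2 kcal/mol barrier in free energy (low modes after Grimme, 1 M) above the reactant at its lowest located minimum at ωB97M-V/def2-TZVP//B3LYP-D3(BJ)/def2-SVP in the gas phase.

That leaves the starting point of the count. The left side of the drawing is one molecule, so there are two partners to neither separate nor bring together. Counted from the minimum at the reactant end of the path, the step has a 35.3 kcal/mol barrier in electronic energy above the minimum at the reactant end of the path at ωB97M-V/def2-TZVP//B3LYP-D3(BJ)/def2-SVP in the gas phase.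

Where does the step lead? It ends at the arene and the alkene on the right of the drawing.

The step has a reaction energy in electronic energy between the minima at the two ends of the path at B3LYP-D3(BJ)/def2-SVP in the gas phase that comes to -8.4 kcal/mol.

It also has a reaction energy in electronic energy between the minima at the two ends of the path at ωB97M-V/def2-TZVP//B3LYP-D3(BJ)/def2-SVP in the gas phase that comes to -3.4 kcal/mol.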